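Which bonds change between the two sides of this step, and what sits at the atoms that react?

The step as drawn is `C[C:7]#[N+:2][O-:6].CC(=O)O[C:8]1=[CH:4]CCC1>>CC(=O)O[C@@:8]12CCC[C@@H:4]1[C:7](C)=[N:2][O:6]2`. The step drawn here, read from left to right, is a 1,3-dipolar cycloaddition of a nitrile oxide to an alkene.

Begin with the groups at the reacting atoms. The nitrile oxide `C[C:7]#[N+:2][O-:6]` has a methyl group on C7, and C7 is joined to N2 by a triple bond. N2 carries a formal positive charge, and O6, the oxygen at the end of the chain, carries a formal negative charge. Its partner, `CC(=O)O[C:8]1=[CH:4]CCC1`, is a five-membered carbon ring with one double bond and an acetoxy group. That double bond is C4-C8. The acetoxy group stands on C8, attached through its oxygen, and C4 bears one hydrogen.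

The product side holds a single molecule, `CC(=O)O[C@@:8]12CCC[C@@H:4]1[C:7](C)=[N:2][O:6]2`, with no formal charges. Two bonds form: C7-C4 and O6-C8. The oxygen end of the nitrile oxide is therefore bonded to the carbon bearing the acetoxy group, and the carbon end to the carbon bearing the hydrogen. C4-C8 drops to a single bond, and C7-N2 drops to a double bond. The atoms C7, N2, O6, C8 and C4 now close a new ring, which shares C4-C8 with the original carbon ring. C4 and C8 are both drawn as stereocentres in the product.

A single level serves throughout, B3LYP-D3(BJ)/def2-SVP in the gas phase, for geometries and harmonic frequencies too; each reaction energy is the difference between the separate, relaxed molecules of the two sides: what the product side has, less what the reactant side has; in this class two molecules become one. This step has an electronic reaction energy of -50.3 kcal/mol; with zero-point energy it stands at -46.4 kcal/mol: a correction of +3.9 kcal/mol. The correction is a change in zero-point energy, the energy that every vibration keeps even at absolute zero: one molecule made from two has more vibrations than the two had together. Class aside, over 22,029 computed steps in which two molecules become one, none larger than 28 non-hydrogen atoms, the middle one of the corrections is +4.5 kcal/mol; four in five stay between +3.4 kcal/mol and +5.6 kcal/mol; for a step whose class is not counted, that gives: electronic reaction energy plus 4.5 kcal/mol, margin 1.1 kcal/mol. That count is mostly of cycloadditions, though, and a whole class of any kind can lie outside its margin. For the 1,539 steps counted in this class alone the correction has a median of +3.8 kcal/mol and spans +3.0 kcal/mol to +4.6 kcal/mol in four cases of five; this step lies inside that range. Knowing the class sharpens the estimate: add 3.8 kcal/mol to the electronic reaction energy of a further step to reach the one with zero-point energy, margin 0.8 kcal/mol, that range's farthest reach from its median; the margins told here describe the correction's spread, not the reaction energy's accuracy. On this step, by the count of molecules alone, -50.3 kcal/mol plus 4.5 kcal/mol gives -45.8 kcal/mol, 0.6 kcal/mol from the computed -46.4 kcal/mol: inside the count's margin of 1.1 kcal/mol. Worked with the class's median, -50.3 kcal/mol plus 3.8 kcal/mol comes to -46.5 kcal/mol, 0.1 kcal/mol from the computed -46.4 kcal/mol, inside the class's margin of 0.8 kcal/mol; the nearer estimate is the class's. With the geometries unchanged, a better level, ωB97M-V/def2-TZVP, gives this step an electronic reaction energy of -58.2 kcal/mol.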